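The bonds that have to be made and broken are read off the labelled reaction `C[SiH:5](C)[C@H:8]1[CH:4]=[CH:6][CH:2]=[C:3]1c1ccc(Cl)cc1>>C[SiH:5](C)[C@@:3]1(c2ccc(Cl)cc2)[CH:8]=[CH:4][CH:6]=[CH:2]1`: Si5-C3 forms and Si5-C8 breaks. As drawn, from left to right, this step is a [1,5]-sigmatropic shift of a silyl group around a cyclopentadiene ring. The reactant `C[SiH:5](C)[C@H:8]1[CH:4]=[CH:6][CH:2]=[C:3]1c1ccc(Cl)cc1` and the product `C[SiH:5](C)[C:3]1(c2ccc(Cl)cc2)[CH:8]=[CH:4][CH:6]=[CH:2]1` are isomers, and each holds one five-membered carbon ring. Going round the ring of the reactant, the atoms run C8, C4, C6, C2, C3 and back to C8. C8 is the one saturated ring carbon of the reactant: it carries a hydrogen and the dimethylsilyl group, whose silicon atom Si5 holds two methyl groups and one hydrogen. The other four ring carbons make up the diene, with double bonds at C6-C4 and C3-C2 and a single bond at C2-C6. The two ends of that diene, C3 and C4, are both attached to C8. C3 stands directly next to C8 in the ring and carries no hydrogen; its substituent is a para-chlorophenyl group. C2, C6 and C4 each carry one hydrogen. Si5 starts on C8 and ends on C3, the neighbouring ring carbon that bears the aryl group. Si5 keeps its two methyl groups and its hydrogen, and no hydrogen moves from one atom to another. C8 keeps its hydrogen and becomes an alkene carbon. The double bonds shift round the ring: C8-C4 rises to a double bond and C2-C6 rises to a double bond, and C3-C2 drops to a single bond and C6-C4 drops to a single bond. In the product, C3 is the saturated ring carbon. It is bonded to Si5, to the para-chlorophenyl group, to C8 and to C2, and it carries no hydrogen. The diene of the product runs C8, C4, C6, C2, and its two ends, C8 and C2, are both attached to C3. The para-chlorophenyl group stays on C3 in both structures. Silicon therefore sits beside a ring hydrogen in the reactant and beside the aryl group in the product. Energies are electronic, at B3LYP-D3(BJ)/def2-SVP in the gas phase, counted from the minimum at the reactant end of the path; how far a bond has come means the share made of its change in Wiberg bond order between the path's two ends. The step has a barrier of 16.0 kcal/mol and a reaction energy of +6.3 kcal/mol. The saddle point in numbers: Si5-C3 2.22 Å (bond order 0.36) and Si5-C8 2.20 Å (bond order 0.39). There the two forming and breaking bonds have come 50% of their way on the mean; in its class, 152 steps computed alike, the median is 51% and eight of ten lie between 49% and 54%: this step lies at the lower edge of that span, within a point of its end. Up to a reaction energy of +1.4 kcal/mol, their median, these steps make up the half with the lower reaction energies, with saddle points at a median of 50%; the other half at 52%: in this class the bonds have come less far at the saddle points of the steps with the lower reaction energies; this step is of the half with the higher reaction energies. Its class beside two others computed alike, in the order of their median reaction energies; each gives that median and the median of how far the bonds have come at the saddle points: 120 steps of the kind an epoxidation of an alkene by a peracid (the Prilezhaev reaction): -52.6 kcal/mol, 28%; 2,117 steps of the kind a Claisen-type [3,3]-sigmatropic rearrangement of an allyl vinyl or allyl aryl ether, sulfide or amine: -16.3 kcal/mol, 44%; this step's own class, 152 steps: +1.4 kcal/mol, 51%. On a next step of this step's class allow for 3 points to either side of the class's median: eight of ten or more of its steps lie within that; less far the lower that next step's reaction energy.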